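Both paths begin from the same pair of molecules, `Fc1ccc([C:9]#[N+:8][O-:5])cc1` and `Cl[CH:7]=[CH2:6]`. In the molecule with fluorine, C9 stands on a benzene ring, across from the fluorine, and is triple-bonded to N8. N8 carries the formal positive charge, and O5, bonded to N8, carries the formal negative charge. In the other molecule, C6 and C7 share a double bond. C7 bears the chlorine and one hydrogen, and C6 is a methylene end.

What do the two paths have in common? Each joins the two ends of the chain C9, N8, O5 to the two carbons of the double bond. Two bonds form, and a five-membered ring closes that holds C9, N8, O5, C6 and C7. The bond between C6 and C7 drops to a single bond, and C9-N8 is drawn as a double bond in both products.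

Where do they part? They part in which carbon meets which end of the chain. In `Fc1ccc([C:9]#[N+:8][O-:5])cc1.Cl[CH:7]=[CH2:6]>>Fc1ccc([C:9]2=[N:8][O:5][CH2:6][C@@H:7]2Cl)cc1`, the substituted carbon at carbon path, C9-C7 forms and O5-C6 forms. The product is `Fc1ccc([C:9]2=[N:8][O:5][CH2:6][C@@H:7]2Cl)cc1`, and its ring runs from O5 through C6 and C7 to C9, with the chlorine-bearing carbon bonded directly to C9. In `Fc1ccc([C:9]#[N+:8][O-:5])cc1.Cl[CH:7]=[CH2:6]>>Fc1ccc([C:9]2=[N:8][O:5][C@H:7](Cl)[CH2:6]2)cc1`, the substituted carbon at oxygen path, C9-C6 forms and O5-C7 forms. The product is `Fc1ccc([C:9]2=[N:8][O:5][C@H:7](Cl)[CH2:6]2)cc1`, and its ring runs from O5 through C7 and C6 to C9, with the chlorine-bearing carbon bonded directly to O5.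

This leaves open questions. How far have the new bonds come at each transition state? How high is each barrier? What else separates the two transition states?

At the transition state of either path, the reacting atoms form a ring of five atoms. Following the new bonds takes one measure, and here bond orders are Wiberg bond orders in the IAO basis, at B3LYP-D3(BJ)/def2-SVP. The substituted carbon at carbon path comes first. In the computed structure, C9-C7 stands at 32% of its change in bond order at the transition state of the substituted carbon at carbon path, and O5-C6 stands at 27% of its change in bond order. On average the two forming bonds stand at 30% of their change in bond order.

The substituted carbon at oxygen path has a different pair of new bonds. Its computed structure has the following: C9-C6 stands at 32% of its change in bond order at the transition state of the substituted carbon at oxygen path, and O5-C7 stands at 20% of its change in bond order. On average the two forming bonds stand at 26% of their change in bond order.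

How high are the two barriers? Energies enter the reasoning at this point, and one convention covers them: unless the sentence names something else, read every energy as electronic energy at ωB97M-V/def2-TZVP on geometries from B3LYP-D3(BJ)/def2-SVP in the gas phase and every barrier as measured from the separated molecules. In the calculation, going from the substituted carbon at carbon path to the substituted carbon at oxygen path lowers the barrier in electronic energy above the separated molecules at ωB97M-V/def2-TZVP//B3LYP-D3(BJ)/def2-SVP in the gas phase by 1.2 kcal/mol, from 15.5 kcal/mol to 14.3 kcal/mol. On that gap, the substituted carbon at oxygen path is favoured over the substituted carbon at carbon path, of the paths computed.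

What sets the two transition states apart? One question is how far the forming bonds have come in each. The mean share of their change in bond order that the two forming bonds have made at the transition state of the substituted carbon at carbon path, 30%, and that at the transition state of the substituted carbon at oxygen path, 26%, are about the same.

Where do the two structures stand along their paths? The transition state is early in both paths.

How evenly do the two forming bonds of each path advance? The synchronicity at the transition state of the substituted carbon at oxygen path, 0.76, is smaller than that at the transition state of the substituted carbon at carbon path, 0.92.

The two products differ in the neighbour of the chlorine-bearing carbon, and this leads from the transition states to the ends of the paths. How do the two reaction energies compare? By the calculation, the reaction energy in electronic energy between the separate, relaxed molecules of the two sides at ωB97M-V/def2-TZVP//B3LYP-D3(BJ)/def2-SVP in the gas phase on the substituted carbon at oxygen path, -53.3 kcal/mol, is lower than that on the substituted carbon at carbon path, -48.8 kcal/mol.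

One question remains: how do the two barriers read at the level of the geometries themselves? In the calculation, the barrier in electronic energy above the separated molecules at B3LYP-D3(BJ)/def2-SVP in the gas phase on the substituted carbon at carbon path, 10.3 kcal/mol, and that on the substituted carbon at oxygen path, 9.5 kcal/mol, are about the same.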